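Let us start where the forecaster started, with the drawing alone. The forecaster thought of the reactant as two small rings sharing one bond. Here it is on the board: `[H]/N=C/[C:6]12O[N:3]1[C:5](C)=[CH:4]2`. C6 and N3 are the two shared atoms. With the oxygen they make a three-membered ring, and with C5 and C4 they make a four-membered ring. C6 also bears the imine group, and C5 bears the methyl group. The product is `[H]/N=C/[c:6]1o[n:3][c:5](C)[cH:4]1`, a single five-membered ring made of the oxygen, N3, C5, C4 and C6. Only one bond is cut on the way: C6-N3 breaks.

Now the reasoning toward the guesses. The forecaster reasoned that opening both small rings into one conjugated ring should release a great deal of energy. It thought the central bond was weakened from the start, and it expected the lone pairs on the neighbouring oxygen and nitrogen to help the cleavage along. The forecaster argued that some barrier should remain, since the framework would have to distort before the gain of the new ring could be felt. With the lone pairs helping, the climb was expected to stay small. For the geometry, the forecaster inferred that so much released energy should put the saddle point close to the reactant. The breaking bond would then be stretched only part of the way.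

We turn to the calculation, and we take the geometry before anything else. The optimised reactant has a C6-N3 distance of 1.46 Å at the reactant end of the path, and at the saddle point we find a C6-N3 distance of 1.92 Å at the transition state. On that length, the forecast of 1.90 Å for C6-N3 came out 0.02 Å too short, which counts as a hit.

How does the electron distribution look at that point? A word on definitions: the bond orders are of Wiberg's kind, in the IAO basis and the charges are IAO charges. The breaking bond appears as C6-N3 with a bond order of 0.38 at the transition state. Around the ring we read C6-C4 with a bond order of 1.00, C5-C4 with a bond order of 1.62 and C5-N3 with a bond order of 1.15. The two atoms that part also change their charges. For carbon the calculation has a charge of 0.30 e on C6 at the reactant end of the path and a charge of 0.42 e on C6 at the transition state. For nitrogen we write down a charge of -0.15 e on N3 at the reactant end of the path and a charge of -0.28 e on N3 at the transition state.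

How far along is the cleavage, counted in bond order? We note that C6-N3 has made 68% of its change in bond order. As to where the saddle point lies, the blind forecast that the transition state would be early does not hold: the transition state is late.

What remains is the energy, and we fix the convention before we write one down: what follows is electronic energy at B3LYP-D3(BJ)/def2-SVP in the gas phase wherever nothing else is named, with each barrier counted from the minimum at the reactant end of the path. We also note that the path has a single stage. The two ends of the path are separated by a reaction energy of -77.8 kcal/mol in electronic energy between the minima at the two ends of the path at B3LYP-D3(BJ)/def2-SVP in the gas phase. The climb out of the reactant comes out as a barrier of 24.5 kcal/mol in electronic energy above the minimum at the reactant end of the path at B3LYP-D3(BJ)/def2-SVP in the gas phase. The blind forecast of 14.0 kcal/mol for the barrier in electronic energy above the minimum at the reactant end of the path at B3LYP-D3(BJ)/def2-SVP in the gas phase came out 10.5 kcal/mol too low.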